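Let us start with what is drawn on the board. The reactant is `[H]/N=[C:2](\C)[N+:9]([O-:5])=[C:4](C)C`. Its central nitrogen, N9, carries a formal positive charge and three partners: the oxygen O5, which is formally negative; the carbon C4, drawn with a double bond to N9 and bearing two methyl groups; and the carbon C2. That carbon C2 holds one methyl group and is itself doubly bonded to a nitrogen that carries a hydrogen.

Now the product, `[H]/N=[C:2](\C)[C:4](C)(C)[N:9]=[O:5]`. Here C2 sits on C4, and the formal charges are gone. With labels the whole step is `[H]/N=[C:2](\C)[N+:9]([O-:5])=[C:4](C)C>>[H]/N=[C:2](\C)[C:4](C)(C)[N:9]=[O:5]`. Reading one side against the other, C4-C2 forms and C2-N9 breaks, so the whole imine-type group moves from nitrogen to the neighbouring carbon. Alongside that, C4-N9 drops to a single bond, and N9-O5 rises to a double bond. At the saddle point C2, C4 and N9 make up a three-membered ring of reacting atoms, and the N9-O5 bond lies outside that ring.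

So we have one migration and one saddle point. How high is the climb to it? And how does that number depend on the level at which we evaluate it? Before any energy goes on the board we fix our convention: energies are given in electronic energy at B3LYP-D3(BJ)/def2-SVP in the gas phase, unless something else is named, and a barrier is counted from the minimum at the reactant end of the path.

We take the shifts ahead of the absolute values, one level at a time. For the first of the other levels, in electronic energy in the gas phase, the change from B3LYP-D3(BJ)/def2-SVP to M06-2X/def2-TZVP//B3LYP-D3(BJ)/def2-SVP moves the barrier, counted from the minimum at the reactant end of the path, by 0.4 kcal/mol, which counts as about the same. For the second one, in electronic energy in the gas phase, the change from B3LYP-D3(BJ)/def2-SVP to ωB97M-V/def2-TZVP//B3LYP-D3(BJ)/def2-SVP moves the barrier, counted from the minimum at the reactant end of the path, by 0.9 kcal/mol, which counts as about the same.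

Then the barriers themselves, in the same order of levels: with the saddle point and the minima on both sides kept as optimised at B3LYP-D3(BJ)/def2-SVP, the barrier in electronic energy above the minimum at the reactant end of the path in the gas phase comes to 50.1 kcal/mol at B3LYP-D3(BJ)/def2-SVP, 49.7 kcal/mol at M06-2X/def2-TZVP and 49.2 kcal/mol at ωB97M-V/def2-TZVP.

That leaves the energy between the two ends of the path. The geometry's own level yields a reaction energy in electronic energy between the minima at the two ends of the path at B3LYP-D3(BJ)/def2-SVP in the gas phase that comes to 9.4 kcal/mol. Next we write down a reaction energy in electronic energy between the minima at the two ends of the path at M06-2X/def2-TZVP//B3LYP-D3(BJ)/def2-SVP in the gas phase that comes to 6.3 kcal/mol. The third entry is a reaction energy in electronic energy between the minima at the two ends of the path at ωB97M-V/def2-TZVP//B3LYP-D3(BJ)/def2-SVP in the gas phase that comes to 4.5 kcal/mol.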